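Look at the reactant `C[CH:9](C)/[C:1]([OH:5])=[CH:8]/C(N)=O` and read the groups off it. C1 carries the hydroxyl group through O5 and the isopropyl group through C9, and it is joined to C8 by a double bond. C8 carries one hydrogen and the amide group. Now the product, `[H]/[O+:5]=[C-:1]\[CH:8](C(N)=O)[CH:9](C)C`. The isopropyl carbon C9 stands on C8, which is a saturated carbon with the amide group still attached, and C1 keeps only O5 and C8 as neighbours, drawn with a negative formal charge beside a positive one on O5. Which bonds must change? C9-C8 forms and C9-C1 breaks. C1, C8 and C9 are the reacting atoms, so the transition state is a ring of three atoms.

What would you say from the structures alone? A forecaster who saw no number reasoned that the step pulls an enol apart into a carbene-type species, and it reasoned that the barrier should exceed a large reaction energy. It thought that the hydroxyl and amide groups would help somewhat, and it judged a secondary alkyl group to be a poor migrating group. With a product expected to lie high, the forecaster concluded that the transition state should look like the product, with C9 mostly handed over. The forecaster pictured one bridged arrangement that would couple the two carbon-carbon bonds, so that neither change should run ahead of the other. It expected one continuous passage over one saddle, and it expected no hidden plateau.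

Now walk along the path with me. Two conventions come with us: what follows is electronic energy at B3LYP-D3(BJ)/def2-SVP in the gas phase wherever nothing else is named, with each barrier counted from the minimum at the reactant end of the path, and the bond orders are of Wiberg's kind, in the IAO basis.

Where does C9 stand at the start of the stretch? The calculation gives this answer: at 1% of the stretch of the path in which the bonds change the electronic energy at B3LYP-D3(BJ)/def2-SVP in the gas phase is 55.9 kcal/mol above the minimum at the reactant end of the path, with C9-C8 at 2.34 Å (bond order 0.03), C9-C1 at 1.69 Å (0.92).

Keep your eye on the two distances from C9 and go on to the top. How high is it? The calculation gives a barrier of 95.8 kcal/mol in electronic energy above the minimum at the reactant end of the path at B3LYP-D3(BJ)/def2-SVP in the gas phase. On the same geometry it gives a barrier of 94.3 kcal/mol in electronic energy above the minimum at the reactant end of the path at ωB97M-V/def2-TZVP//B3LYP-D3(BJ)/def2-SVP in the gas phase. On the height: the blind forecast of 62.0 kcal/mol for the barrier in electronic energy above the minimum at the reactant end of the path at B3LYP-D3(BJ)/def2-SVP in the gas phase came out 33.8 kcal/mol too low.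

Where on the path is that top? According to the calculation, the transition state comes at 48% of the stretch of the path in which the bonds change. On its position: the blind forecast that the transition state would be late does not hold: judged by how far the bond changes have come, the transition state is central.

And the sequence of the two bonds? For the new bond, C9-C8 reaches half of its change at 48% of the stretch of the path in which the bonds change. For the old one, C9-C1 reaches half of its change at 41% of that stretch. On the sequence: the blind forecast that the two bonds would change together along the path has the numbers leaning against it: they put the breaking of C9-C1 ahead, though not by enough on every measure for a firm call.

Now look beyond the top, again at C9 and its two partners. On the product side, at 77% of the stretch of the path in which the bonds change the electronic energy at B3LYP-D3(BJ)/def2-SVP in the gas phase is 79.8 kcal/mol above the minimum at the reactant end of the path, with C9-C8 at 1.78 Å (bond order 0.80), C9-C1 at 2.17 Å (0.13).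

One question is left: how many stages does the path have? On its shape: the blind forecast that the path would run in one stage holds: the path has a single stage.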